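`CC(=O)c1ccc([C@H:2]([O:7][C:5](C)=[O:3])[CH3:4])cc1`

The question is what barrier and what reaction energy five levels of theory give for the step from the ester below to its two products.

C2 carries a hydrogen, a benzene ring with an acetyl group in the para position, the ester oxygen O7 and the methyl carbon C4. The ester group runs from O7 to the carbonyl carbon C5, which also holds the carbonyl oxygen O3 and a methyl group. C4 bears three hydrogens, and one of them is H4. The reaction as drawn is `CC(=O)c1ccc([C@H:2]([O:7][C:5](C)=[O:3])[CH3:4])cc1>>C[C:5]([OH:3])=[O:7].CC(=O)c1ccc([CH:2]=[CH2:4])cc1`. As drawn, from left to right, this step is an ester pyrolysis (syn elimination of an acid from a carboxylic or carbonic ester).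

Read from the two sides, H4-C4 breaks, H4-O3 forms and C2-O7 breaks. C4-C2 rises to a double bond, O7-C5 rises to a double bond, and C5-O3 drops to a single bond. At the saddle point the reacting atoms form a ring of six atoms. That saddle point and the minima on both sides were optimised at B3LYP-D3(BJ)/def2-SVP, and every other level is a single point on those structures.

What does leaving the geometry's own level do to the barrier? How high is the saddle point at each level? And what energy separates the two sides of the step?

Here the level is B3LYP-D3(BJ)/def2-SVP in the gas phase, energies are told in electronic energy and a barrier is measured from the reactant at its lowest located minimum, save where something else is named. Taking one functional after another, from B3LYP-D3(BJ)/def2-SVP to M06-2X/6-31G(d)//B3LYP-D3(BJ)/def2-SVP the barrier, counted from the reactant at its lowest located minimum, rises by 12.6 kcal/mol; both barriers are in electronic energy in the gas phase. Next in the sequence, from B3LYP-D3(BJ)/def2-SVP to PBE0-D3(BJ)/def2-SVP//B3LYP-D3(BJ)/def2-SVP the barrier, counted from the reactant at its lowest located minimum, rises by 3.2 kcal/mol; both barriers are in electronic energy in the gas phase.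

Two levels remain, and they share a functional and differ in basis set. With the first of these, from B3LYP-D3(BJ)/def2-SVP to ωB97X-D/6-311+G(d,p)//B3LYP-D3(BJ)/def2-SVP the barrier, counted from the reactant at its lowest located minimum, rises by 4.9 kcal/mol; both barriers are in electronic energy in the gas phase. With the second, from B3LYP-D3(BJ)/def2-SVP to ωB97X-D/def2-SVP//B3LYP-D3(BJ)/def2-SVP the barrier, counted from the reactant at its lowest located minimum, rises by 6.8 kcal/mol; both barriers are in electronic energy in the gas phase.

Now the height of the saddle point itself, with the levels in that sequence: one set of structures, the saddle point and the minima on both sides as optimised at B3LYP-D3(BJ)/def2-SVP, gives a barrier in electronic energy above the reactant at its lowest located minimum in the gas phase of 43.9 kcal/mol at B3LYP-D3(BJ)/def2-SVP, 56.5 kcal/mol at M06-2X/6-31G(d), 47.1 kcal/mol at PBE0-D3(BJ)/def2-SVP, 48.8 kcal/mol at ωB97X-D/6-311+G(d,p) and 50.7 kcal/mol at ωB97X-D/def2-SVP.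

The remaining question concerns the two sides of the step, each taken as separate molecules. The step carries a reaction energy of 19.0 kcal/mol between the separate, relaxed molecules of the two sides, in electronic energy at B3LYP-D3(BJ)/def2-SVP in the gas phase. Next stands a reaction energy of 24.8 kcal/mol between the separate, relaxed molecules of the two sides, in electronic energy at M06-2X/6-31G(d)//B3LYP-D3(BJ)/def2-SVP in the gas phase. Then comes a reaction energy of 22.2 kcal/mol between the separate, relaxed molecules of the two sides, in electronic energy at PBE0-D3(BJ)/def2-SVP//B3LYP-D3(BJ)/def2-SVP in the gas phase. The pair with the shared functional opens with a reaction energy of 17.5 kcal/mol between the separate, relaxed molecules of the two sides, in electronic energy at ωB97X-D/6-311+G(d,p)//B3LYP-D3(BJ)/def2-SVP in the gas phase. The series closes with a reaction energy of 21.4 kcal/mol between the separate, relaxed molecules of the two sides, in electronic energy at ωB97X-D/def2-SVP//B3LYP-D3(BJ)/def2-SVP in the gas phase.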